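`CC/[CH:7]=[CH:8]/[CH:4]=[CH2:5].Clc1ccccc1[CH:3]=[O:2]`

An ethyl group sits on C7, at one end of the diene chain, and C5 at the other end is a methylene end. C8 and C4 between them carry hydrogen alone. The carbonyl carbon C3 bears a hydrogen and a benzene ring with a chlorine on the ring carbon next to the point of attachment. The step as drawn is `CC/[CH:7]=[CH:8]/[CH:4]=[CH2:5].Clc1ccccc1[CH:3]=[O:2]>>CC[C@H:7]1[CH:8]=[CH:4][CH2:5][C@H:3](c2ccccc2Cl)[O:2]1`.

As drawn, from left to right, this step is a hetero-Diels-Alder reaction of a diene with a heterodienophile.

What must change? C5-C3 forms and C7-O2 forms, and these two new bonds close a ring of six atoms that holds O2. C3-O2 drops to a single bond, as do C5-C4 and C8-C7, and C4-C8 rises to a double bond.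

How high should the barrier be, from the structures alone? The forecaster reasoned that the carbonyl would be a poor partner for the unactivated diene, because its carbon-oxygen double bond was strong and polarized. It reasoned that the ethyl group on C7 would slow the attack of O2. It judged that the saddle point would cost more than in ordinary carbon-carbon cycloadditions.

What should the step release? The forecaster argued that the strong carbon-oxygen pi bond would keep the energy gain below that of an all-carbon ring closure. It reasoned that conjugation of the carbonyl to the aryl ring would be lost as well.

So what does the calculation say on the height? Energies are given in electronic energy at ωB97M-V/def2-TZVP//B3LYP-D3(BJ)/def2-SVP in the gas phase and a barrier is counted from the separated molecules, unless something else is named. The transition state is exo, and its reacting atoms form a ring of six atoms. The calculation finds a 22.1 kcal/mol barrier above the separated molecules, in electronic energy at ωB97M-V/def2-TZVP//B3LYP-D3(BJ)/def2-SVP in the gas phase. For this height, the blind forecast of 28.0 kcal/mol for the barrier in electronic energy above the separated molecules at ωB97M-V/def2-TZVP//B3LYP-D3(BJ)/def2-SVP in the gas phase lies 5.9 kcal/mol over the calculated value.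

What happens to that number as the kind of energy changes? Zero-point energy is the vibrational energy that a molecule keeps even at absolute zero. Taking it into the count leads to a 23.8 kcal/mol barrier above the separated molecules, in electronic energy with zero-point energy at ωB97M-V/def2-TZVP//B3LYP-D3(BJ)/def2-SVP in the gas phase. Enthalpy comes next, with a 23.0 kcal/mol barrier above the separated molecules, in enthalpy at ωB97M-V/def2-TZVP//B3LYP-D3(BJ)/def2-SVP in the gas phase. The step to free energy brings a 37.0 kcal/mol barrier above the separated molecules, in free energy (harmonic, 1 atm) at ωB97M-V/def2-TZVP//B3LYP-D3(BJ)/def2-SVP in the gas phase. Seen as a shift, going from electronic energy to free energy (harmonic, 1 atm) at B3LYP-D3(BJ)/def2-SVP in the gas phase raises the barrier, counted from the separated molecules, by 14.9 kcal/mol. Another treatment of the low modes leads to a 38.3 kcal/mol barrier above the separated molecules, in free energy (low modes after Grimme, 1 atm) at ωB97M-V/def2-TZVP//B3LYP-D3(BJ)/def2-SVP in the gas phase. A change of standard state yields a 35.1 kcal/mol barrier above the separated molecules, in free energy (harmonic, 1 M) at ωB97M-V/def2-TZVP//B3LYP-D3(BJ)/def2-SVP in the gas phase, and the low-mode treatment at that standard state yields a 36.4 kcal/mol barrier above the separated molecules, in free energy (low modes after Grimme, 1 M) at ωB97M-V/def2-TZVP//B3LYP-D3(BJ)/def2-SVP in the gas phase.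

What do other levels make of the same structures? One set of structures, the saddle point and the minima on both sides as optimised at B3LYP-D3(BJ)/def2-SVP, gives a barrier in electronic energy above the separated molecules in the gas phase of 17.1 kcal/mol at B3LYP-D3(BJ)/def2-SVP, 20.6 kcal/mol at M06-2X/6-311+G(d,p), 19.1 kcal/mol at M06-2X/6-31G(d), 22.4 kcal/mol at ωB97X-D/6-311+G(d,p) and 22.1 kcal/mol at ωB97M-V/def2-TZVP. Each can be set beside the starting value. From B3LYP-D3(BJ)/def2-SVP to M06-2X/6-31G(d)//B3LYP-D3(BJ)/def2-SVP the barrier, counted from the separated molecules, rises by 2.0 kcal/mol; both barriers are in electronic energy in the gas phase. From B3LYP-D3(BJ)/def2-SVP to M06-2X/6-311+G(d,p)//B3LYP-D3(BJ)/def2-SVP the barrier, counted from the separated molecules, rises by 3.5 kcal/mol; both barriers are in electronic energy in the gas phase. From B3LYP-D3(BJ)/def2-SVP to ωB97X-D/6-311+G(d,p)//B3LYP-D3(BJ)/def2-SVP the barrier, counted from the separated molecules, rises by 5.3 kcal/mol; both barriers are in electronic energy in the gas phase.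

Where does the step lead? The path ends with a reaction energy of -23.8 kcal/mol between the minima at the two ends of the path, in electronic energy at ωB97M-V/def2-TZVP//B3LYP-D3(BJ)/def2-SVP in the gas phase. The geometries themselves carry a reaction energy of -20.1 kcal/mol between the minima at the two ends of the path, in electronic energy at B3LYP-D3(BJ)/def2-SVP in the gas phase. The step also has a reaction energy of -27.7 kcal/mol between the separate, relaxed molecules of the two sides, in electronic energy at ωB97M-V/def2-TZVP//B3LYP-D3(BJ)/def2-SVP in the gas phase. The blind forecast of -12.0 kcal/mol for the reaction energy in electronic energy between the separate, relaxed molecules of the two sides at ωB97M-V/def2-TZVP//B3LYP-D3(BJ)/def2-SVP in the gas phase lies 15.7 kcal/mol over the calculated value.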